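`CO[C:3]([O:2][CH2:5][C:6](c1ccccc1)=[CH2:9])=[S:7]>>CO[C:3](=[O:2])[S:7][CH2:9][C:6](c1ccccc1)=[CH2:5]`

`CO[C:3]([O:2][CH2:5][C:6](C1CCCC1)=[CH2:9])=[S:7]>>CO[C:3](=[O:2])[S:7][CH2:9][C:6](C1CCCC1)=[CH2:5]`

One class holds both reactions shown: taken from left to right as drawn, either one is a [3,3] rearrangement of an O-allylic thiono compound to the S-allylic thiolo compound, drawn as one step.

The single change between the two structures is the group on C6: the phenyl member has a phenyl ring on that atom, and the cyclopentyl member has a cyclopentyl ring. The left-hand side of each reaction holds the thiono compound. There, C3 carries S7 as a doubly bonded sulfur, O2 links C3 to the methylene carbon C5, C5 is attached to C6, and C6 is doubly bonded to the methylene end C9. The right-hand side holds the thiolo compound, in which S7 links C3 to C9 and C5 is the methylene end. The same changes apply to both members. S7-C9 is the new bond, and O2-C5 is lost. C3-O2 rises to a double bond, and S7-C3 drops to a single bond. C5-C6 rises to a double bond, and C6-C9 drops to a single bond. On each side, the changed group therefore sits on C6, itself an atom whose bonds change, and next to C5 and C9, the atoms at which O2-C5 is lost and S7-C9 forms. C3, O2 and S7 lie further off from it.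

Lower means more negative or less positive, and a lower member is named only where the two differ by more than 1.0 kcal/mol; either member's reaction energy is a difference between the reactant and the product, each at its lowest located minimum: right-hand side less left-hand side; the four numbers rest on the structures optimised at B3LYP-D3(BJ)/def2-SVP, on which the harmonic frequencies are computed at the same level; only the kind of energy changes; level and medium stay B3LYP-D3(BJ)/def2-SVP and the gas phase; zero-point correction means adding, for each molecule, the energy that its harmonic vibrations keep at absolute zero.

Taken in electronic energy, the reaction energy is -15.0 kcal/mol in the phenyl member's case and -14.1 kcal/mol in the cyclopentyl member's; neither is named as the lower, since 0.9 kcal/mol is too close to call.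

In the zero-point-corrected energy, -15.9 kcal/mol is computed as the reaction energy of the phenyl member, -14.8 kcal/mol as that of the cyclopentyl member, so that the phenyl member lies 1.1 kcal/mol lower.

Subtracting the phenyl member's reaction energy from the cyclopentyl member's gives the energy of a formal exchange: the cyclopentyl member's reaction forwards, the phenyl member's backwards.

The shifts from electronic energy to the zero-point-corrected energy are -0.9 kcal/mol (the phenyl member) and -0.7 kcal/mol (the cyclopentyl member): the difference goes from +0.9 kcal/mol to +1.1 kcal/mol, a change of 0.2 kcal/mol.

For this class the count runs over 143 pairs, which draw on 121 reactions: this change of the kind of energy shifts a reaction energy by 0.9 kcal/mol and the difference within a pair by 0.1 kcal/mol, median sizes; in eight pairs out of ten the difference changes by at most 0.2 kcal/mol; for the 64 pairs that can be ranked in electronic energy, the ranking in the zero-point-corrected energy is the same in 60, reversed in none and too close to call in 4; the pairs counted for the class include this pair.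

If a pair is a new one of this class, take the difference in the zero-point-corrected energy to be its value in electronic energy: within 0.2 kcal/mol of that value eight times out of ten; of the 64 ranked pairs the ranking survives in 60; for a single reaction energy the median shift is 0.9 kcal/mol: at least twice a difference's 0.1 kcal/mol; agreement between the two settings is counted; the accuracy of the harmonic treatment is a separate matter.

This pair: a change of 0.2 kcal/mol in the difference, within the 0.2 kcal/mol that covers eight pairs in ten; and a ranking is possible in the zero-point-corrected energy (the phenyl member lower) but not in electronic energy.

How often such an estimate holds was counted on some computed cases of the class; for further cases it may hold less often.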